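`CC(=O)[C:1]#[N+:5][N-:4]C.CN(C)C(=O)[C:7]#[CH:9]`

Bonds to make and break sit at C1, N5, N4, C7 and C9 in `CC(=O)[C:1]#[N+:5][N-:4]C.CN(C)C(=O)[C:7]#[CH:9]>>CC(=O)[c:1]1[n:5][n:4](C)[c:7](C(=O)N(C)C)[cH:9]1`. The left-hand molecule is a short open chain with formal charges: C1 is triple-bonded to N5, which carries the plus charge, and N5 is singly bonded to N4, which carries the minus charge. An acetyl group sits on C1, and a methyl group sits on N4. The right-hand molecule is an amide with a carbon-carbon triple bond at its end: C7 bears the dimethylamide group through that group's carbonyl carbon, and C9 bears a hydrogen. The reaction joins the two molecules at both ends of the chain: C1-C9 forms at the carbon end and N4-C7 forms at the nitrogen end. No bond breaks outright; C1-N5 and C9-C7 each give up one of their three drawn bonds. The plus and minus charges are gone from the drawing. The product is one neutral molecule with a new five-membered ring, made of three carbons and two adjacent nitrogens.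

For this reaction's class there is a card (a summary in numbers, counted over reactions of one class), made from 30 reactions that we computed ourselves; as drawn, each is a 1,3-dipolar cycloaddition of a nitrile imine to an alkyne; these reactions all pair a nitrile imine with a terminal alkyne; where a reaction has more than one path, the card counts the one that bonds the substituted carbon of the alkyne to the nitrogen end of the dipole. At ωB97M-V/def2-TZVP//B3LYP-D3(BJ)/def2-SVP in the gas phase, all energies are electronic; a barrier counts from the separated molecules. On the card the middle eight tenths of the barriers run from 1.4 kcal/mol to 8.8 kcal/mol, around a median of 6.0 kcal/mol. Tried on its own members, each left out in turn, the median of the others misses the calculated barrier by 2.5 kcal/mol on the mean; 47% of these estimates lie within two kcal/mol. Without this reaction in the count the card's median, its estimate, is 6.0 kcal/mol. This reaction's own calculation finds a barrier of 2.1 kcal/mol. This barrier lies inside the span in which eight of ten of the card's barriers lie. Estimate and calculation lie 3.9 kcal/mol apart, the estimate too high; on the mean the card errs by 2.5 kcal/mol, so this miss is the larger. At the saddle point, eight of ten of the card's reactions show C1-C9 at 2.24 Å to 2.35 Å; estimate 2.30 Å, calculation 2.25 Å; eight of ten of the card's reactions show N4-C7 at 2.45 Å to 2.70 Å; estimate 2.61 Å, calculation 2.63 Å.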